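`COC(=O)C[N+:6](=[CH2:5])[O-:3].CN(C)[CH:7]=[CH2:1]`

Two bonds have to be made in this step, C5-C1 and O3-C7, and you can read both off the reaction: `COC(=O)C[N+:6](=[CH2:5])[O-:3].CN(C)[CH:7]=[CH2:1]>>COC(=O)C[N:6]1[CH2:5][CH2:1][C@H:7](N(C)C)[O:3]1`. What has to be broken? Nothing is cut outright as drawn: C5-N6 drops to a single bond, and C1-C7 drops to a single bond. Which atoms are these? C5 is the methylene end on the nitrogen, and N6 carries the side chain with the ester group and a formal positive charge, while O3 carries a formal negative charge. On the other partner, C1 is the methylene end of the alkene and C7 holds the dimethylamino group. Count round the product and you find a ring of five atoms: N6, C5, C1, C7 and O3. Both formal charges are gone there.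

The step drawn here, read from left to right, is a 1,3-dipolar cycloaddition of a nitrone to an alkene.

The saddle point and the minima on both sides were optimised at B3LYP-D3(BJ)/def2-SVP. At the saddle point the reacting atoms form a ring of five atoms, and the shape is exo. Every other level you meet today is a single point on those structures. So what are your questions? How high is the barrier, and how far does that number differ from level to level?

What follows is electronic energy at B3LYP-D3(BJ)/def2-SVP in the gas phase, with each barrier counted from the separated molecules, wherever nothing else is named.

Take the shifts before the barriers. Start with the level that keeps the basis set of the geometry's own level: set against B3LYP-D3(BJ)/def2-SVP, PBE0-D3(BJ)/def2-SVP//B3LYP-D3(BJ)/def2-SVP moves the barrier, counted from the separated molecules, by 0.0 kcal/mol: the two values count as about the same; both barriers are in electronic energy in the gas phase. Now come two levels that share a functional and differ in basis set. For the first of this pair, set against B3LYP-D3(BJ)/def2-SVP, M06-2X/6-311+G(d,p)//B3LYP-D3(BJ)/def2-SVP raises the barrier, counted from the separated molecules, by 4.9 kcal/mol; both barriers are in electronic energy in the gas phase. For the second, set against B3LYP-D3(BJ)/def2-SVP, M06-2X/def2-TZVP//B3LYP-D3(BJ)/def2-SVP raises the barrier, counted from the separated molecules, by 6.9 kcal/mol; both barriers are in electronic energy in the gas phase. The last level has another functional on the basis set you just saw: set against B3LYP-D3(BJ)/def2-SVP, ωB97M-V/def2-TZVP//B3LYP-D3(BJ)/def2-SVP raises the barrier, counted from the separated molecules, by 6.5 kcal/mol; both barriers are in electronic energy in the gas phase.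

And the barriers themselves, in the same order? Your starting point is a 2.6 kcal/mol barrier at B3LYP-D3(BJ)/def2-SVP in the gas phase, in electronic energy, above the separated molecules. Beside it stands a 2.6 kcal/mol barrier at PBE0-D3(BJ)/def2-SVP//B3LYP-D3(BJ)/def2-SVP in the gas phase, in electronic energy, above the separated molecules. The first of the pair has a 7.5 kcal/mol barrier at M06-2X/6-311+G(d,p)//B3LYP-D3(BJ)/def2-SVP in the gas phase, in electronic energy, above the separated molecules. The second has a 9.5 kcal/mol barrier at M06-2X/def2-TZVP//B3LYP-D3(BJ)/def2-SVP in the gas phase, in electronic energy, above the separated molecules. The last level has a 9.1 kcal/mol barrier at ωB97M-V/def2-TZVP//B3LYP-D3(BJ)/def2-SVP in the gas phase, in electronic energy, above the separated molecules.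

What about the two ends of the step, reactants against product? Go through the levels once more in that order. The geometry's own level has a reaction energy of -32.8 kcal/mol at B3LYP-D3(BJ)/def2-SVP in the gas phase, in electronic energy, between the separate, relaxed molecules of the two sides. Next you have a reaction energy of -39.5 kcal/mol at PBE0-D3(BJ)/def2-SVP//B3LYP-D3(BJ)/def2-SVP in the gas phase, in electronic energy, between the separate, relaxed molecules of the two sides. The pair has, for its first member, a reaction energy of -37.5 kcal/mol at M06-2X/6-311+G(d,p)//B3LYP-D3(BJ)/def2-SVP in the gas phase, in electronic energy, between the separate, relaxed molecules of the two sides. Its second member has a reaction energy of -35.1 kcal/mol at M06-2X/def2-TZVP//B3LYP-D3(BJ)/def2-SVP in the gas phase, in electronic energy, between the separate, relaxed molecules of the two sides. The list closes with a reaction energy of -36.4 kcal/mol at ωB97M-V/def2-TZVP//B3LYP-D3(BJ)/def2-SVP in the gas phase, in electronic energy, between the separate, relaxed molecules of the two sides.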